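`FC(F)(F)[C:7]#[N+:2][O-:9].C/[CH:6]=[CH:8]\Cl>>C[C@@H:6]1[O:9][N:2]=[C:7](C(F)(F)F)[C@@H:8]1Cl`

`FC(F)(F)[C:7]#[N+:2][O-:9].CC/[CH:8]=[CH:6]\C>>CC[C@@H:8]1[C:7](C(F)(F)F)=[N:2][O:9][C@@H:6]1C`

The pair shown is made of two reactions of a single class: from left to right as drawn, a 1,3-dipolar cycloaddition of a nitrile oxide to an alkene each time.

The left-hand side of both the chloro member and the ethyl member holds the same nitrile oxide, `FC(F)(F)[C:7]#[N+:2][O-:9]`, a chain of C7, N2 and O9 with a trifluoromethyl group on C7. C7 and N2 share a triple bond, N2 carries a formal positive charge, and O9 carries a formal negative charge. Its partner is an alkene with a double bond between C6 and C8 and a methyl group on C6: `C/[CH:6]=[CH:8]\Cl` in the chloro member and `CC/[CH:8]=[CH:6]\C` in the ethyl member. The right-hand side of each reaction is one molecule, `C[C@@H:6]1[O:9][N:2]=[C:7](C(F)(F)F)[C@@H:8]1Cl` in the chloro member and `CC[C@@H:8]1[C:7](C(F)(F)F)=[N:2][O:9][C@@H:6]1C` in the ethyl member, with a ring of five atoms: O9, N2, C7, C8 and C6. Two bonds form, C7-C8 and O9-C6. C8-C6 drops to a single bond. C7-N2, a triple bond on the left-hand side, is a double bond on the right-hand side. The formal charges on N2 and O9 are gone. The one group that is changed stands on C8, an atom whose bonds change: a chlorine atom in the chloro member, an ethyl group in the ethyl member. On the right-hand side it remains on C8, the ring atom bonded to C7 and C6.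

For both members the reaction energy is taken between the separate, relaxed molecules of the two sides, right-hand side less left-hand side; the structures of reactants and products were optimised once, at B3LYP-D3(BJ)/def2-SVP, and both levels use them; which member has the lower, that is the more negative, reaction energy is said only for differences above 1.0 kcal/mol; only the level changes; the reaction energies stay electronic and in the gas phase.

The reaction energies at B3LYP-D3(BJ)/def2-SVP are -48.0 kcal/mol (the chloro member) and -51.0 kcal/mol (the ethyl member); the two differ by 3.0 kcal/mol, with the ethyl member the lower.

Taken at B3LYP-D3(BJ)/def2-TZVP, the reaction energy is -43.4 kcal/mol in the chloro member's case and -46.2 kcal/mol in the ethyl member's; the ethyl member's reaction energy is the lower of the two, by 2.8 kcal/mol.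

The difference, the ethyl member's reaction energy less the chloro member's, is itself a reaction energy: that of a formal exchange, the ethyl member's reaction run forwards and the chloro member's run backwards.

The shifts from B3LYP-D3(BJ)/def2-SVP to B3LYP-D3(BJ)/def2-TZVP are +4.6 kcal/mol (the chloro member) and +4.8 kcal/mol (the ethyl member): the difference goes from -3.0 kcal/mol to -2.8 kcal/mol, a change of 0.2 kcal/mol.

For 865 pairs from 961 reactions of the class, by size, reaction energies shift by 4.4 kcal/mol in the median and differences change by 0.5 kcal/mol; eight in ten differences change by no more than 0.9 kcal/mol; a lower member is named at B3LYP-D3(BJ)/def2-SVP in 624 pairs; at B3LYP-D3(BJ)/def2-TZVP that member stays lower in 541, gives way in none, and the call is too close in 83; that count includes this pair.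

On a further pair from this class, estimate the difference at B3LYP-D3(BJ)/def2-TZVP by the one at B3LYP-D3(BJ)/def2-SVP; eight times out of ten the two lie within 0.9 kcal/mol; of the 624 ranked pairs the ranking survives in 541; single reaction energies are shifted at least twice as much, 4.4 kcal/mol against 0.5 kcal/mol in the median; the counts compare one setting with the other and give no verdict on either level.

The rule, applied to this pair, misses by 0.2 kcal/mol, within the 0.9 kcal/mol allowed; the ethyl member stays the lower member, at B3LYP-D3(BJ)/def2-SVP and at B3LYP-D3(BJ)/def2-TZVP.

How often such an estimate holds was counted on some computed cases of the class; for further cases it may hold less often.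

The reaction energies are better taken from ωB97M-V/def2-TZVP, which on the same geometries gives -54.6 kcal/mol for the chloro member and -58.3 kcal/mol for the ethyl member.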